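Begin at the reactant end of the path, before any bond has started to change. Read the step with me as it is drawn: `COC(=O)[C:5]1=[C:2](C#N)[C@@H:6]2O[C@H:7]1[CH:4]=[CH:9]2>>COC(=O)[c:5]1[c:2](C#N)[cH:6]o[cH:7]1.[CH:9]#[CH:4]`.

The step drawn here, read from left to right, is a retro-Diels-Alder loss of an alkyne from a 7-oxanorbornadiene to a furan.

Now go through the reactant atom by atom. What do you have in `COC(=O)[C:5]1=[C:2](C#N)[C@H:6]2[CH:9]=[CH:4][C@@H:7]1O2`? You have a six-membered carbon ring spanned by a single oxygen atom, and that oxygen also closes two five-membered rings. The two bridgehead carbons are C6 and C7. Each of them carries one hydrogen and is bonded to the bridging oxygen. Two carbon bridges run between them, and each bridge holds a double bond: C2-C5 on one side, C4-C9 on the other.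

What sits at the reacting atoms? C4 and C9 carry one hydrogen each and no other group. The substituents all stand on the other bridge. C5 carries the methyl ester group, and C2 carries the cyano group. C2 is bonded to C6, and C5 is bonded to C7. So the cyano group stands one atom away from C6, and the ester group stands one atom away from C7.

Which bonds go? Two bonds break, C6-C9 and C7-C4, and both of them join a bridgehead to the unsubstituted bridge. No bond forms between atoms that were apart in the reactant. C4 and C9 stay joined to each other and leave as acetylene, `C#C`. What remains is the furan `COC(=O)[c:5]1[cH:7]o[cH:6][c:2]1C#N`, whose ring holds the oxygen, C6, C2, C5 and C7. The ester group is still on C5, the cyano group is still on C2, and C6 and C7 each keep their hydrogen.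

And the bonds that stay in place? Read them off the two sides of the drawing. C6-C2 rises to a double bond. C5-C7 rises to a double bond. C2-C5 drops to a single bond. C4-C9, drawn double in the reactant, is drawn triple in the acetylene. The reaction starts from one molecule and ends with two.

Energies are electronic, at B3LYP-D3(BJ)/def2-SVP in the gas phase, counted from the minimum at the reactant end of the path; how far a bond has come means the share made of its change in Wiberg bond order between the path's two ends. The barrier comes to 37.3 kcal/mol, the reaction energy to +9.7 kcal/mol. The saddle point has C6-C9 at 2.17 Å (bond order 0.38) and C7-C4 at 2.13 Å (bond order 0.39). On the mean the two breaking bonds have come 60% of their way at the saddle point; the 224 steps of its class computed alike show a median of 60%, eight of ten between 59% and 63%: this step lies at that median. Halved at the median of their reaction energies, +11.2 kcal/mol, these steps show a median of 60% at the saddle points of the less uphill half and of 61% in the other half: within a point of each other: in this class the two halves do not part; this step is of the less uphill half. Beside two other classes computed alike, from the most downhill on, each with its median reaction energy and the median of how far the bonds have come at its saddle points: a diimide reduction of an alkyne, 76 steps: -89.2 kcal/mol, 16%; a Diels-Alder reaction of a 2-pyrone with an alkyne, 375 steps: -32.2 kcal/mol, 33%; this step's class, 224 steps: +11.2 kcal/mol, 60%. A next step of this step's class has 3 points to allow for around the class's median: eight of ten or more of its steps keep within that.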